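`CC(=O)[N-:3][N+:4](C)=[CH2:2].COC(=O)OC[C:9]#[CH:8]>>COC(=O)OC[C:9]1=[CH:8][N:3](C(C)=O)[N:4](C)[CH2:2]1`

`CC(=O)[N-:3][N+:4](C)=[CH2:2].c1cc(C[C:9]#[CH:8])co1>>CC(=O)[N:3]1[N:4](C)[CH2:2][C:9](Cc2ccoc2)=[CH:8]1`

Taken from left to right as drawn, each of the two reactions is a 1,3-dipolar cycloaddition of an azomethine imine to an alkyne.

The methoxycarbonyloxy member has a methoxycarbonyloxy group where the 3-furyl member has a 3-furyl group, and that is the single change between the two. On the left-hand side of each reaction stand two molecules. One is common to both members: N3 carries an acetyl group and the formal negative charge, and it is bonded to N4, which carries a methyl group and the formal positive charge and is double-bonded to the methylene carbon C2. The other is a terminal alkyne, with a hydrogen on C8, a triple bond C9-C8, and on C9 a methylene carbon bearing the changed group. The right-hand side of each reaction is one neutral molecule with a five-membered ring. Its ring atoms run C2, C9, C8, N3, N4. Two bonds stand there that the left-hand side lacks: C2-C9 forms and N3-C8 forms. No link between two atoms is gone. C2-N4 drops to a single bond, and C9-C8, triple on the left, is double on the right. The formal charges on N3 and N4 are gone. On the left-hand side, one methylene carbon separates the changed group from the alkyne carbon C9; on the right-hand side, that methylene carbon separates it from C9 as a ring atom.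

Which member has the lower, that is the more negative, reaction energy is said only for differences above 1.0 kcal/mol; only the kind of energy changes; level and medium stay B3LYP-D3(BJ)/def2-SVP and the gas phase; for both members the reaction energy is taken between the separate, relaxed molecules of the two sides, right-hand side less left-hand side; reactants and products keep the structures optimised at B3LYP-D3(BJ)/def2-SVP, where their harmonic frequencies are computed as well; in the free energies the temperature is 298.15 K and each molecule is an ideal gas at 1 atm; a product that is one molecule has less free motion than the two reactants had, and only the free energy counts that loss of entropy.

The methoxycarbonyloxy member has a reaction energy of -69.1 kcal/mol in electronic energy, the 3-furyl member one of -66.6 kcal/mol; the difference comes to 2.5 kcal/mol, and the lower value belongs to the methoxycarbonyloxy member.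

For the reaction energy in free energy the calculation returns -50.5 kcal/mol for the methoxycarbonyloxy member and -48.4 kcal/mol for the 3-furyl member; the methoxycarbonyloxy member's reaction energy is the lower of the two, by 2.1 kcal/mol.

The difference, the 3-furyl member's reaction energy less the methoxycarbonyloxy member's, is itself a reaction energy: that of a formal exchange, the 3-furyl member's reaction run forwards and the methoxycarbonyloxy member's run backwards.

From electronic energy to free energy, +18.6 kcal/mol is the shift of the methoxycarbonyloxy member's reaction energy and +18.2 kcal/mol that of the 3-furyl member's; the difference was +2.5 kcal/mol and becomes +2.1 kcal/mol: a change of 0.4 kcal/mol.

In this class, where 263 pairs of 257 reactions are counted, a reaction energy shifts by 18.0 kcal/mol in the median, a difference by 0.5 kcal/mol (sizes only); eight in ten differences change by 1.0 kcal/mol at most; 197 pairs can be ranked in electronic energy, and in free energy the ranking is unchanged in 194, reversed in none and lost, as too close, in 3; the pairs counted for the class include this pair.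

For one more pair from the class, no correction is applied: the difference in electronic energy is taken over in free energy, and eight times out of ten that misses by 1.0 kcal/mol or less; the ranking is kept in 194 of 197 ranked pairs; one reaction energy alone shifts by 18.0 kcal/mol in the median, at least double the 0.5 kcal/mol of a difference; agreement between the two settings is counted; the accuracy of the harmonic treatment is a separate matter.

In this pair the difference changes by 0.4 kcal/mol, within the rule's 1.0 kcal/mol; the ranking is the same both times: the methoxycarbonyloxy member lies lower in electronic energy and in free energy.

How often such an estimate holds was counted on some computed cases of the class; for further cases it may hold less often.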